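The forecaster could see the two structures, the bonds that change, the level and the medium. It could see no barrier, no length and no other number of the calculation.

Partner A is `C[NH:9][CH3:1]`, which bears C1 and N9, and partner B is `C=[N:7][CH:3]=O`, which bears C3 and N7. N9 carries a hydrogen and two methyl groups, and C1 is the carbon of one of those methyl groups. In partner B, N7 is joined to a methylene carbon by a double bond and to C3, the formyl carbon, by a single bond. C1-N7 and N9-C3 form; C1-N9 and C3-N7 break. The methyl group thus passes from N9 to N7, and the formyl group passes from N7 to N9, giving `C[NH:9][CH:3]=O` and `C=[N:7][CH3:1]`. The reacting atoms C1, N9, C3 and N7 make a ring of four atoms at the transition state.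

What should this exchange cost? The forecaster reasoned that C3 should take up the lone pair of N9 and bend toward a tetrahedral arrangement, much as in an acyl transfer. It reasoned that the carbonyl oxygen would take up charge, and that this side of the exchange would be cheap. C1 would have to pass between N9 and N7 as a bridge, with both nitrogens forced onto the same side by the ring. The forecaster concluded that this squeezed passage of a saturated carbon would be the expensive part and would set the barrier.

What should the saddle point look like? The forecaster expected the two bonds to C1 to be nearly equal, since C1 is shared between two nitrogens of similar size. It expected C1-N7 to be slightly the longer of the two, since N7 should be the poorer partner. The forecaster reasoned that amide formation should give the exchange a downhill push, and that the saddle point should lie near the middle of the path.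

How long are the two bonds to C1? For the bond that N7 takes up, the optimised structures have C1-N7 measuring 1.44 Å at the product end of the path and C1-N7 measuring 2.06 Å at the transition state. The forecast of 2.05 Å for C1-N7 came out 0.01 Å too short, which counts as a hit.

For the bond that N9 gives up, the calculation has C1-N9 measuring 1.45 Å at the reactant end of the path and C1-N9 measuring 2.12 Å at the transition state. The forecast of 1.98 Å for C1-N9 came out 0.14 Å too short, which counts as a hit. The guess that C1-N7 would be the longer bond did not hold, however: C1-N9 is slightly longer at the transition state.

Where do the two sides of the exchange lie, and how high is the pass between them? Unless something else is named, an energy here is an electronic energy at ωB97M-V/def2-TZVP on geometries from B3LYP-D3(BJ)/def2-SVP in the gas phase, and a barrier is counted from the separated molecules. The two sides are separated by a reaction energy in electronic energy between the separate, relaxed molecules of the two sides at ωB97M-V/def2-TZVP//B3LYP-D3(BJ)/def2-SVP in the gas phase that comes to -16.1 kcal/mol. For the pass, the geometry calculation brings a barrier in electronic energy above the separated molecules at B3LYP-D3(BJ)/def2-SVP in the gas phase that comes to 70.2 kcal/mol. Beside it stands a barrier in electronic energy above the separated molecules at ωB97M-V/def2-TZVP//B3LYP-D3(BJ)/def2-SVP in the gas phase that comes to 75.8 kcal/mol. The blind forecast of 55.0 kcal/mol for the barrier in electronic energy above the separated molecules at ωB97M-V/def2-TZVP//B3LYP-D3(BJ)/def2-SVP in the gas phase came out 20.8 kcal/mol too low.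

Which partner pays for reaching that shape? Partner A needs 75.4 kcal/mol of electronic energy to distort partner A into its transition-state shape at B3LYP-D3(BJ)/def2-SVP in the gas phase. Partner B needs 35.1 kcal/mol of electronic energy to distort partner B into its transition-state shape at B3LYP-D3(BJ)/def2-SVP in the gas phase. Set against these costs is an electronic interaction energy of -40.4 kcal/mol between the two distorted partners at the transition state at B3LYP-D3(BJ)/def2-SVP in the gas phase.

Which frontier orbitals face each other across the ring? The calculation places the HOMO of partner A at -5.9 eV at B3LYP-D3(BJ)/def2-SVP and the LUMO of partner B at -1.7 eV at B3LYP-D3(BJ)/def2-SVP. The opposite pairing has the HOMO of partner B at -7.3 eV at B3LYP-D3(BJ)/def2-SVP and the LUMO of partner A at 1.5 eV at B3LYP-D3(BJ)/def2-SVP. The gap from the HOMO of partner A to the LUMO of partner B at B3LYP-D3(BJ)/def2-SVP, 4.2 eV, is smaller than the gap from the HOMO of partner B to the LUMO of partner A at B3LYP-D3(BJ)/def2-SVP, 8.8 eV.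

What do the two nitrogens carry on the way up? Here the charges are IAO charges and the bond orders are of Wiberg's kind, in the IAO basis, at B3LYP-D3(BJ)/def2-SVP. The amine nitrogen has N9 with a charge of -0.34 e at the reactant end of the path and N9 with a charge of -0.28 e at the transition state. The other nitrogen has N7 with a charge of -0.29 e at the reactant end of the path and N7 with a charge of -0.19 e at the transition state.

What remains is the position of the saddle point on the path, and the bonds at C3 belong to that question. The bond that partner A brings to C3 shows N9-C3 measuring 1.36 Å at the product end of the path and N9-C3 measuring 1.52 Å at the transition state. The bond that C3 gives up shows C3-N7 measuring 1.43 Å at the reactant end of the path and C3-N7 measuring 1.57 Å at the transition state. In the bond orders, N9-C3 has made 63% of its change in bond order, and C3-N7 has made 27% of its change in bond order. For the two bonds at C1, C1-N9 has made 57% of its change in bond order, and C1-N7 has made 43% of its change in bond order. The path runs in one stage. The four forming and breaking bonds have made 47% of their change in bond order on average at the transition state. The blind forecast that the transition state would be central holds: the saddle point is central.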